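Before anything is claimed, what stands on the reacting atoms as drawn? The reaction is `C1N2CC(=C([C@@](OC)([O-:6])[NH+:1]3CCCC3)N2C([C@H]1NC(/C(=N\OC)c1nc(sc1)N)=O)=O)c1sccc1.c1c[c:7]([nH:3]cc1)=[O:2]>>c1ccc(C2=C(N3N(C2)C[C@H](NC(=O)/C(=N\OC)c2nc(sc2)N)C3=O)[C@@]([OH:6])([N:1]2CCCC2)OC)s1.[OH:2][c:7]1cccc[n:3]1`. In the substrate, N1 is the nitrogen of a five-membered pyrrolidine ring, carries a formal positive charge and bears H1. O6 carries a formal negative charge. N1 and O6 sit on the same tetrahedral carbon, which also bears a methoxy group and a doubly bonded ring carbon. In the pyridone, N3 bears H3 and sits next to C7, which carries O2 as a carbonyl oxygen.

The drawing shows a proton relay via 2-pyridone that turns a zwitterionic tetrahedral adduct into the neutral one.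

What has to change? O6-H3 and H1-O2 form, N1-H1 and N3-H3 break, and O2-C7 drops to a single bond. In the products, the formal charges on N1 and O6 are gone. A list of bonds says nothing about the saddle point, though. Is each hydrogen nearer its old atom or its new one there? Do the two hydrogens look alike?

Take H1. The two reference values are N1-H1 measuring 1.04 Å in the path's first minimum and H1-O2 measuring 0.98 Å at the path's end. The hydrogen itself sits with an N1-H1 length of 1.44 Å at the saddle and H1-O2 measuring 1.12 Å at the transition state. Now H3, with references of N3-H3 measuring 1.03 Å at the start of the path and O6-H3 measuring 0.99 Å at the product end of the path. Its two bonds come to N3-H3 measuring 1.10 Å at the transition state and O6-H3 measuring 1.44 Å at the saddle point.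

Lengths alone are one measure, so what do bond orders say about the same four bonds? GFN2-xTB provided the bond orders, of Wiberg's kind. The bonds to H1 carry N1-H1 with a bond order of 0.28 at the saddle and H1-O2 with a bond order of 0.57. Those to H3 carry N3-H3 with a bond order of 0.68 and O6-H3 with a bond order of 0.20. And the carbon-oxygen bond of the pyridone, drawn double among the reactants? It comes out as O2-C7 with a bond order of 1.31 at the transition state.

What does this arrangement cost? The measure is gas-phase free energy (298 K, 1 atm, low modes treated after Grimme), from the minimum on the reactant side, if nothing else is said; at the reactant end the molecules form a single complex. Both geometries and energies were computed with a neural network potential, OrbMol v2. For the step, the computation yields a barrier of 7.5 kcal/mol. One question remains: where does the step finish? The answer is a 1.6 kcal/mol reaction energy, between the path's two minima, the products staying together as one complex. The path was followed from a single starting conformer. The potential approximates ωB97M-V/def2-TZVPD. The energy of the saddle point was lowered by three tenths of a kcal/mol, to match DFT on like steps.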